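Student: When this bicyclic compound gives up dinitrogen, how far along its path does the saddle point lie, and does the step go with its class?

Tutor: Begin at the reactant end of the path, where every bond still stands as drawn. The reaction is `C[C@]1(C2CC2)C[C@@H:9]2[N:4]=[N:3][C@H:6]1[CH:8]=[N:1]2>>C[C@]1(C2CC2)C[CH:9]=[N:1][CH:8]=[CH:6]1.[N:3]#[N:4]`. The step drawn here, read from left to right, is a retro-Diels-Alder loss of dinitrogen from the bicyclic adduct of an azine and an alkene.

Take the reactant apart by eye. Two bridgehead carbons, C6 and C9, each carry one hydrogen, and three bridges of two atoms each run between them. One bridge is the pair N3 and N4, joined by a double bond, with N3 bound to C6 and N4 bound to C9. A second bridge is the pair C8 and N1, also joined by a double bond, with C8 bound to C6 and N1 bound to C9. The third bridge is all carbon: a methylene group bound to C9, and a quaternary carbon bound to C6. Any two of the bridges, with the two bridgeheads, make a ring of six atoms.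

Now look at what sits on and next to the reacting atoms. The quaternary carbon bears a methyl group and a cyclopropyl group, and it is the direct neighbour of C6. C9 has the methylene group as its neighbour. C8 carries one hydrogen. N1, N3 and N4 carry no group at all.

Then read across the arrow. Two bonds break, C6-N3 and N4-C9, and no new bond is drawn between atoms that were apart. Each of these two bonds joins a bridgehead to a nitrogen of the same bridge. That bridge leaves as dinitrogen, and N3-N4 rises to a triple bond. In the remaining skeleton, C6-C8 rises to a double bond, C9-N1 rises to a double bond, and N1-C8 drops to a single bond.

The organic product is a single ring of six atoms, one of them nitrogen. Round that ring run the quaternary carbon, the methylene group, C9, N1, C8 and C6. The methyl and cyclopropyl groups stay on the quaternary carbon, and C6, C8 and C9 each keep their hydrogen.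

Energies are electronic, at B3LYP-D3(BJ)/def2-SVP in the gas phase, counted from the minimum at the reactant end of the path; how far a bond has come means the share made of its change in Wiberg bond order between the path's two ends. The step has a barrier of 7.2 kcal/mol and a reaction energy of -35.7 kcal/mol. The saddle point has C6-N3 at 1.87 Å (bond order 0.56) and N4-C9 at 1.78 Å (bond order 0.59). The 376 steps of its class, computed alike, have a median of 39% for how far the two breaking bonds have come at the saddle point, and eight of ten lie between 36% and 42%; here it is 38% on the mean: this step lies inside that span. Cut in two at their median reaction energy, -35.3 kcal/mol, these steps stand so: the more downhill half has its saddle points at a median of 38%, the other half at 39%: within a point of each other: in this class the two halves do not part; this step is of the more downhill half. From class to class: of the 167 classes computed alike, the third whose median reaction energies are the most downhill (-107.9 kcal/mol to -35.0 kcal/mol) has its classes' saddle points at a median of 26%, the middle third 39%, the third at the uphill end (-7.8 kcal/mol to +38.4 kcal/mol) 51%; this step's class, at -35.3 kcal/mol, is of the first third; for related steps textbooks know this direction, the more downhill the earlier the saddle point, as the Hammond postulate. On a next step of this step's class allow for 3 points to either side of the class's median: eight of ten or more of its steps lie within that.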